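Look at this step with me: `FC(F)(F)c1nc(NCC[OH:7])c2ccccc2n1.Cn1cc[n+:4]([C:3](C)=O)c1.CC(=O)[O-:2]>>C[C:3](=O)[O:7]CCNc1nc(C(F)(F)F)nc2ccccc12.CC(=O)[OH:2].Cn1cc[n:4]c1`. The forecaster thought at once of the acetyl methylimidazolium as a very strong acylating agent. It reasoned that C3 was highly electrophilic and that the ring was an excellent leaving group. The forecaster saw the drawings, the changing bonds, the method and what was asked, but no number. The change drawn is an acyl transfer from an acyl imidazolium ion to an alcohol, with a carboxylate taking the proton.

Now read the drawing. The side chain of the substrate ends in O7, which carries H7. C3 belongs to the acetyl group and is bonded to N4 of the ring. O7-C3 forms, H7-O2 forms, C3-N4 breaks and O7-H7 breaks. Count the charges: the ring carries a plus and the acetate a minus on the left, and every product on the right is neutral.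

So what should the barrier be? The forecaster expected the loss of both charges to make the step strongly downhill. It argued that the acetate would sit against the cationic ring in a tight ion pair, and that such a deep well would raise the barrier. The forecaster judged that the strength of the acylating agent would pull the other way.

And the proton? The forecaster reasoned that an alkoxide was far more basic than acetate, so H7 could not leave O7 unaided. It expected O7 to turn strongly acidic as it bonded to the cationic carbonyl, so that the proton would move while the new carbon-oxygen bond formed. The forecaster pictured H7 between O7 and O2 in the transition structure, in a short, strong bridge. It expected O7-H7 to be well stretched and H7-O2 to be about equally long.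

Now you can turn to the calculation. The origin of energies and geometries is OrbMol v2 (a neural network potential). The potential was trained to match ωB97M-V with def2-TZVPD. A small network taught on like steps at the potential's target DFT level corrected the electronic energies. The measure is gas-phase electronic energy, from the minimum on the reactant side; at the reactant end the molecules form a single complex.

How large is the barrier? The calculation puts the step at a 6.1 kcal/mol barrier. The blind guess of 13.0 kcal/mol for the barrier proved 6.9 kcal/mol too high. For the step as a whole, you read a -16.2 kcal/mol reaction energy from one end of the path to the other, where the products remain together as one complex. Just one starting conformer and arrangement of the partners was followed.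

What do the heavy atoms show? The bond from C3 to the ring shows a C3-N4 distance of 1.44 Å at the start of the path and a C3-N4 distance of 1.49 Å at the transition state. The new bond to O7 shows O7-C3 measuring 1.95 Å at the saddle and an O7-C3 distance of 1.35 Å at the product end of the path.

GFN2-xTB provided the bond orders, of Wiberg's kind. How far have these two bonds come? You find an O7-C3 bond order of 0.32 at the transition state and a C3-N4 bond order of 0.87. The bonds to the proton carry an O7-H7 bond order of 0.50 and an H7-O2 bond order of 0.33.

Now look at H7 itself. On the alcohol side, you find an O7-H7 separation of 0.99 Å at the start of the path and an O7-H7 distance of 1.13 Å in the transition state. The forecast of 1.22 Å for O7-H7 proved 0.09 Å too long. On the acetate side, you find an H7-O2 length of 0.98 Å at the end of the path and an H7-O2 distance of 1.29 Å at the transition state. The guess of 1.20 Å for H7-O2 ended up 0.09 Å too short. Zero-point energy is missing from the electronic energies, while a hydrogen moves in this step. A hydrogen bond that is not drawn joins a hydrogen on nitrogen that stays on its atom to a carbonyl oxygen at the saddle point and at the end. The path ends with the imidazole off the carbon, and a shallow adduct in between cannot be ruled out at the reference level.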